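`O=[C:2]1[CH:1]=[C:4](c2ccco2)[CH2:5]1`

Question: how high is the barrier for opening this four-membered ring, and what does it come to at each of three levels of theory?

The four-membered ring of the reactant holds C1, C2, C4 and C5. C2 carries the carbonyl oxygen and is bonded to C1 and to the methylene carbon C5. C1 bears one hydrogen and is double-bonded to C4. C4 carries the furan ring, attached through the furan carbon next to the furan oxygen, and is also bonded to C5. The reaction as drawn is `O=[C:2]1[CH:1]=[C:4](c2ccco2)[CH2:5]1>>O=[C:2]=[CH:1][C:4](c1ccco1)=[CH2:5]`.

The step drawn here, read from left to right, is an electrocyclic ring opening of a cyclobutenone to a vinylketene.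

Reading the two sides against each other, C2-C5 breaks. C1-C4 drops to a single bond, C4-C5 rises to a double bond and C2-C1 rises to a double bond. The carbonyl oxygen stays on C2, and the furan ring stays on C4.

The saddle point of this step and the minima on both sides were optimised at B3LYP-D3(BJ)/def2-SVP. B3LYP-D3(BJ)/def2-TZVP and ωB97M-V/def2-TZVP enter as single points on those structures. What does each of these two levels do to the barrier? How high is the barrier at each level? Where does the product lie against the reactant?

As a convention for the energies, unless something else is named, barriers are counted from the reactant at its lowest located minimum and given in electronic energy, in the gas phase, at B3LYP-D3(BJ)/def2-SVP. The basis set changes first: going from B3LYP-D3(BJ)/def2-SVP to B3LYP-D3(BJ)/def2-TZVP//B3LYP-D3(BJ)/def2-SVP, in electronic energy in the gas phase, lowers the barrier, counted from the reactant at its lowest located minimum, by 1.2 kcal/mol. Then the functional changes as well: going from B3LYP-D3(BJ)/def2-SVP to ωB97M-V/def2-TZVP//B3LYP-D3(BJ)/def2-SVP, in electronic energy in the gas phase, raises the barrier, counted from the reactant at its lowest located minimum, by 2.6 kcal/mol.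

The barriers themselves come next, in the same order of levels: with the saddle point and the minima on both sides kept as optimised at B3LYP-D3(BJ)/def2-SVP, the barrier in electronic energy above the reactant at its lowest located minimum in the gas phase comes to 26.0 kcal/mol at B3LYP-D3(BJ)/def2-SVP, 24.8 kcal/mol at B3LYP-D3(BJ)/def2-TZVP and 28.6 kcal/mol at ωB97M-V/def2-TZVP.

Now the reaction energies. The step comes with a 0.2 kcal/mol reaction energy at B3LYP-D3(BJ)/def2-SVP in the gas phase, in electronic energy, between the reactant and the product, each at its lowest located minimum. With the basis set changed, the calculation has a -0.9 kcal/mol reaction energy at B3LYP-D3(BJ)/def2-TZVP//B3LYP-D3(BJ)/def2-SVP in the gas phase, in electronic energy, between the reactant and the product, each at its lowest located minimum. The remaining level gives a 1.9 kcal/mol reaction energy at ωB97M-V/def2-TZVP//B3LYP-D3(BJ)/def2-SVP in the gas phase, in electronic energy, between the reactant and the product, each at its lowest located minimum.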